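`O=[C:1]1[CH2:7][CH:6]=[CH:9][C@H:5](C2CCCC2)[O:4]1>>O=[C:1]=[O:4].C1CCC(/[CH:5]=[CH:9]/[CH:6]=[CH2:7])C1`

`C[Si](C)(C)C[C@H:5]1[CH:9]=[CH:6][CH2:7][C:1](=O)[O:4]1>>C[Si](C)(C)C/[CH:5]=[CH:9]/[CH:6]=[CH2:7].O=[C:1]=[O:4]`

Taken from left to right as drawn, the one reaction is a retro-hetero-Diels-Alder loss of carbon dioxide from a 3,6-dihydro-2-pyranone to a diene and so is the other.

The cyclopentyl member and the (trimethylsilyl)methyl member share one ring core and one set of bond changes. The left-hand side of each is a single molecule, a six-membered ring holding one ring oxygen, an ester carbonyl and one carbon-carbon double bond. The right-hand side of each is two molecules, carbon dioxide and an open-chain diene. Two ring bonds are gone on the right: C7-C1 breaks and C5-O4 breaks. C1 and O4, with the carbonyl oxygen on C1, make up the carbon dioxide, and O4-C1 rises to a double bond. C5, C9, C6 and C7 make up the diene chain: C9-C5 rises to a double bond, C7-C6 rises to a double bond, and C6-C9 drops to a single bond.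

The one group that changes is the substituent on C5, an atom whose bonds change. On the left, C5 is the ring carbon bonded to O4; on the right, it is an end carbon of the diene. In the cyclopentyl member, a carbon of the cyclopentyl ring is bonded to C5. In the (trimethylsilyl)methyl member, a methylene carbon is bonded to C5, and the silicon stands on that methylene.

Lower means more negative or less positive, and a lower member is named only where the two differ by more than 1.0 kcal/mol; the same structures, those optimised in the gas phase, are used in both media; right-hand side less left-hand side, taken between the separate, relaxed molecules of the two sides: that is either member's reaction energy; neither the kind of energy nor the level changes: each number is an electronic reaction energy at B3LYP-D3(BJ)/def2-SVP. In the gas phase, 3.7 kcal/mol is computed as the reaction energy of the cyclopentyl member, 2.5 kcal/mol as that of the (trimethylsilyl)methyl member; the (trimethylsilyl)methyl member's reaction energy is the lower of the two, by 1.2 kcal/mol. In a conductor-like polarizable continuum model of acetonitrile the reaction energy of the cyclopentyl member is 6.7 kcal/mol and that of the (trimethylsilyl)methyl member 5.0 kcal/mol: the (trimethylsilyl)methyl member is lower in reaction energy by 1.7 kcal/mol. Run the (trimethylsilyl)methyl member's reaction forwards and the cyclopentyl member's backwards, on paper: the energy of that exchange is the (trimethylsilyl)methyl member's reaction energy less the cyclopentyl member's. The cyclopentyl member's reaction energy shifts by +3.0 kcal/mol between the gas phase and the conductor-like model of acetonitrile; the (trimethylsilyl)methyl member's shifts by +2.5 kcal/mol: the difference goes from -1.2 kcal/mol to -1.7 kcal/mol, a change of 0.5 kcal/mol. For this class the count runs over 300 pairs, which draw on 247 reactions: a pair's difference changes by a median of 0.5 kcal/mol, against 3.2 kcal/mol for a reaction energy alone, both as sizes; in eight pairs out of ten the change is 1.0 kcal/mol or less; for the 215 pairs that can be ranked in the gas phase, the ranking in the conductor-like model of acetonitrile is the same in 198, reversed in 1 and too close to call in 16; this pair was itself counted. Looking ahead to the next pair of this class, estimate the difference in the conductor-like model of acetonitrile by the one in the gas phase; eight times out of ten the two lie within 1.0 kcal/mol; the lower member stays the lower in 198 of 215 pairs that can be ranked; the 0.5 kcal/mol of a difference compares with 3.2 kcal/mol for a reaction energy on its own: at least double; agreement between the two settings is counted; the accuracy of the continuum model is a separate matter. This pair: a change of 0.5 kcal/mol in the difference, within the 1.0 kcal/mol that covers eight pairs in ten; the (trimethylsilyl)methyl member stays the lower member, in the gas phase and in the conductor-like model of acetonitrile.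

How often such an estimate holds was counted on some computed cases of the class; for further cases it may hold less often.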